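What the forecaster could see was the two drawn reactants, the drawn product, the list of bonds that change, and the method by which the numbers were to be obtained. What it could not see was any energy, any length, or any bond order. The case is `[H]/[N:5]=[CH:1]/[C:6]1(N)C[CH:8]1C.[H][H]>>C[CH2:8]C/[C:6](N)=[CH:1]/[NH2:5]`. On the reactant side an imine carbon, C1, is attached to C6, a carbon of a three-membered ring that also carries an amino group, and C8 is the ring carbon that carries the methyl group. For naming, partner A is `[H][H]`, which bears Ha and Hb, and partner B is `[H]/[N:5]=[CH:1]/[C:6]1(N)C[CH:8]1C`, which bears C1, N5, C6 and C8. Read off the drawings, Hb-Ha breaks and C8-C6 breaks, while C8-Ha forms and N5-Hb forms. The product `C[CH2:8]C/[C:6](N)=[CH:1]/[NH2:5]` is an open chain with a double bond between C6 and C1, while C1-N5 has dropped from a double to a single bond. The reacting atoms Ha, Hb, N5, C1, C6 and C8 form a ring of six at the transition state.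

From these structures the forecaster reasoned toward a barrier. It reasoned that a direct addition of dihydrogen should be costly, because the bond between the two hydrogen atoms would have to stretch before the new bonds could pay anything back. The forecaster thought that the opening of the small ring would help. It reasoned that the amino group on C6 should stabilise the developing enamine, and that the methyl group might give C8 some support. The barrier was therefore expected to stay under that of a plain addition of dihydrogen across an imine, yet to remain a real obstacle. On geometry, the forecaster pictured the ring bond as stretched but still partly intact, since it thought that this bond would open readily once the hydrogen began to bind. The contact between C8 and its incoming hydrogen was expected to be of intermediate length. For the position of the saddle point the forecaster argued that a release of energy in the reaction would be set against the distortion required of the hydrogen molecule, and it concluded that the transition state would be central.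

The optimised saddle point comes with a single imaginary frequency of 1092i cm-1. Its geometry can be taken bond by bond, beginning at the methyl-bearing carbon. The new bond to hydrogen appears with C8-Ha at 1.56 Å at the transition state, against C8-Ha at 1.10 Å at the product end of the path. The blind forecast of 1.55 Å for C8-Ha at the transition state is 0.01 Å shorter than the calculated value and counts as a hit. The ring bond starts with C8-C6 at 1.53 Å at the reactant end of the path, and the saddle point has C8-C6 at 2.18 Å at the transition state. For this distance, the forecast of 1.98 Å for C8-C6 is 0.20 Å shorter than the calculated value. The two remaining contacts of the six-membered array are Hb-Ha at 0.96 Å and N5-Hb at 1.63 Å.

Lengths of unlike bonds are awkward to set side by side, and bond orders give a common scale; the bond orders are of Wiberg's kind, in the IAO basis, at B3LYP-D3(BJ)/def2-SVP. On that scale C8-C6 stands at 74% of its change in bond order at the transition state, whereas C8-Ha stands at 41% of its change in bond order. For the hydrogen molecule, Hb-Ha stands at 45% of its change in bond order, and at the nitrogen end N5-Hb stands at 32% of its change in bond order. The path itself has been followed as well: the path has a single stage, and along the path C8-C6 changes before Hb-Ha. The averaged figure is the one that bears on where the saddle point lies, and on average the four forming and breaking bonds stand at 48% of their change in bond order at the transition state. On that question, the blind forecast that the transition state would be central holds: the saddle point is central.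

The energies remain, and their convention must be fixed: unless something else is named, an energy here is an electronic energy at ωB97M-V/def2-TZVP on geometries from B3LYP-D3(BJ)/def2-SVP in the gas phase, and a barrier is counted from the separated molecules. A decomposition at the level of the geometry is available. Bringing the hydrogen molecule into shape takes 11.0 kcal/mol of electronic energy to distort partner A into its transition-state shape at B3LYP-D3(BJ)/def2-SVP in the gas phase. The imine requires 47.8 kcal/mol of electronic energy to distort partner B into its transition-state shape at B3LYP-D3(BJ)/def2-SVP in the gas phase. Set against these is an electronic interaction energy of -12.7 kcal/mol between the two distorted partners at the transition state at B3LYP-D3(BJ)/def2-SVP in the gas phase. The height of the saddle point depends on the functional applied to the fixed geometries. One of the triple-zeta treatments yields a 59.8 kcal/mol barrier in electronic energy above the separated molecules at M06-2X/def2-TZVP//B3LYP-D3(BJ)/def2-SVP in the gas phase. The geometry level itself gives a 46.0 kcal/mol barrier in electronic energy above the separated molecules at B3LYP-D3(BJ)/def2-SVP in the gas phase. The reference treatment of this discussion arrives at a 58.4 kcal/mol barrier in electronic energy above the separated molecules at ωB97M-V/def2-TZVP//B3LYP-D3(BJ)/def2-SVP in the gas phase. Against this value, the blind forecast of 48.0 kcal/mol for the barrier in electronic energy above the separated molecules at ωB97M-V/def2-TZVP//B3LYP-D3(BJ)/def2-SVP in the gas phase lies 10.4 kcal/mol under the calculated value.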